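`COc1ccc(-[n:1]2[n:2][c:9](C)[o:8][c:4]2=O)cc1`

What has to happen to C9-O8 and N1-C4 in `COc1ccc(-[n:1]2[n:2][c:9](C)[o:8][c:4]2=O)cc1>>COc1ccc([N-:1][N+:2]#[C:9]C)cc1.O=[C:4]=[O:8]`? As drawn, from left to right, this step is a loss of carbon dioxide from a 1,3,4-oxadiazol-2(3H)-one to a nitrile imine.

Which bonds are lost? Two bonds break, C9-O8 and N1-C4, and no new bond forms between atoms that were apart in the reactant. Both lost bonds belong to the ring. With them removed, the ring falls into two fragments: N1, N2 and C9 in one, C4 and O8 in the other.

What does the ring look like as drawn? It has five atoms, in the order N1, N2, C9, O8, C4 and back to N1. N2 and C9 are joined by a double bond. C4 is singly bonded to both N1 and O8, and it also carries a carbonyl oxygen outside the ring.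

What sits at the reacting atoms? N1 bears a para-methoxyphenyl group, and C9 bears a methyl group. N2 and O8 carry nothing beyond their two ring neighbours. The carbonyl oxygen on C4 is the second oxygen of the carbon dioxide that leaves.

What is new in the products? C4-O8 rises to a double bond, which gives C4 two double bonds to oxygen. C9-N2 rises to a triple bond in an open chain that ends in the aryl group. N2 now bears a formal positive charge and N1 a formal negative charge. The N2-N1 link is drawn as a single bond on both sides.

Barriers from the reactant at its lowest located minimum, in electronic energy, in the gas phase, on geometries optimised at B3LYP-D3(BJ)/def2-SVP. From B3LYP/def2-SVP to B3LYP-D3(BJ)/def2-SVP this step's barrier goes from 54.5 kcal/mol to 54.6 kcal/mol: by +0.1 kcal/mol. Of its class 83 steps are computed alike: for them that move has a median of +0.1 kcal/mol, and eight of ten lie between -0.2 kcal/mol and +0.2 kcal/mol: this step lies inside that span. A small median move, +0.1 kcal/mol: what counts on a next step of this class computed alike is the allowance, 0.3 kcal/mol around the barrier at B3LYP/def2-SVP with the median added: it held in eight of ten or more of these steps. For this step too the sum came within the allowance: 54.6 kcal/mol, 0.0 kcal/mol from its barrier at B3LYP-D3(BJ)/def2-SVP; taken as it is, the barrier at B3LYP/def2-SVP misses that at B3LYP-D3(BJ)/def2-SVP by 0.1 kcal/mol; this step is one of the 83 steps counted.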